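The phenyl member: `C[Se@@:2]([CH2:1][C:6](c1ccccc1)=[CH2:5])=[O:7]>>C[Se:2][O:7][CH2:5][C:6](c1ccccc1)=[CH2:1]`. The tert-butoxy member: `CC(C)(C)O[C:6](=[CH2:5])[CH2:1][Se@@:2](C)=[O:7]>>CC(C)(C)O[C:6]([CH2:5][O:7][Se:2]C)=[CH2:1]`.

One class holds both reactions shown: taken from left to right as drawn, either one is a [2,3]-sigmatropic rearrangement of an allylic sulfoxide or selenoxide (the Mislow-Evans type).

One thing differs between the two structures: the group on C6 is phenyl in the phenyl member and tert-butoxy in the tert-butoxy member. Phenyl is joined to C6 through a ring carbon, tert-butoxy through its ether oxygen. Left-hand side, both members: an allylic selenoxide. Se2 carries a methyl group, a double bond to O7 and a single bond to the methylene carbon C1; C1 is bonded to C6, and C6 is double-bonded to the terminal methylene C5. Right-hand side, both members: the chain now runs from the methyl-bearing Se2 through O7 to C5 and on to C6, with C1 as the terminal methylene. The bond changes are the same in both members. C5-O7 is a new bond, and C1-Se2 is lost. C6-C1 rises to a double bond, C5-C6 drops to a single bond, and Se2-O7 drops to a single bond. The group sits on C6 on both sides: on an atom whose two carbon-carbon bonds change order, and next to C1 of the lost bond and C5 of the new one.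

Right-hand side less left-hand side, taken between the reactant and the product, each at its lowest located minimum: that is either member's reaction energy; the four reaction energies are electronic energies, computed for the gas phase; the structures of reactants and products were optimised once, at B3LYP-D3(BJ)/def2-SVP, and both levels use them; which member has the lower, that is the more negative, reaction energy is said only for differences above 1.0 kcal/mol. The reaction energies at B3LYP-D3(BJ)/def2-SVP are -18.8 kcal/mol (the phenyl member) and -16.8 kcal/mol (the tert-butoxy member); the two differ by 2.0 kcal/mol, with the phenyl member the lower. Taken at B3LYP-D3(BJ)/def2-TZVP, the reaction energy is -10.7 kcal/mol in the phenyl member's case and -10.1 kcal/mol in the tert-butoxy member's: a difference of 0.6 kcal/mol, too close to call. Run the tert-butoxy member's reaction forwards and the phenyl member's backwards, on paper: the energy of that exchange is the tert-butoxy member's reaction energy less the phenyl member's. The phenyl member's reaction energy shifts by +8.1 kcal/mol between B3LYP-D3(BJ)/def2-SVP and B3LYP-D3(BJ)/def2-TZVP; the tert-butoxy member's shifts by +6.7 kcal/mol; the difference was +2.0 kcal/mol and becomes +0.6 kcal/mol: a change of 1.4 kcal/mol. For 155 counted pairs from 130 reactions of the class, a pair's difference changes by a median of 0.5 kcal/mol, against 11.9 kcal/mol for a reaction energy alone, both as sizes; in eight pairs out of ten the change is 1.0 kcal/mol or less; ranking is possible at B3LYP-D3(BJ)/def2-SVP for 103 pairs: at B3LYP-D3(BJ)/def2-TZVP the ranking comes out the same in 83, opposite in 1, too close to call in 19; this pair is one of the pairs counted for the class. For one more pair from the class, the difference at B3LYP-D3(BJ)/def2-SVP is kept as the estimate at B3LYP-D3(BJ)/def2-TZVP, with 1.0 kcal/mol either way covering eight cases out of ten; the ranking is kept in 83 of 103 ranked pairs; for a single reaction energy the median shift is 11.9 kcal/mol: at least twice a difference's 0.5 kcal/mol; the counts compare one setting with the other and give no verdict on either level. In this pair the difference changes by 1.4 kcal/mol, outside the rule's 1.0 kcal/mol; at B3LYP-D3(BJ)/def2-SVP the lower reaction energy belongs to the phenyl member; at B3LYP-D3(BJ)/def2-TZVP the call is too close.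

How often such an estimate holds was counted on some computed cases of the class; for further cases it may hold less often.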